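In `N/[CH:7]=[CH:8]/[CH:4]=[O:3]>>N[CH:7]1[O:3][CH:4]=[CH:8]1`, an amino group sits on C7, and C8, the neighbour of C7, carries the aldehyde group made up of C4 and O3. What changes in this step is this: a carbon-oxygen bond forms, a carbon-carbon single bond becomes a double bond, a carbon-carbon double bond becomes a single bond and a carbon-oxygen double bond becomes a single bond; the class of this step holds steps that start from one molecule, taken from a public data set and computed anew, that share one pattern of such changes with it. Of a structure only the changing bonds, and which of them have an atom in common, decide on membership; 9 non-hydrogen atoms is the largest member's size. The reactant, an aminopropenal, is an unbranched chain of five non-hydrogen atoms running from the amino nitrogen through C7, C8 and C4 to O3. Two double bonds stand in it, C7-C8 and C4-O3, with the single bond C4-C8 between them, and each of C7, C8 and C4 bears one hydrogen. C7, with its amino group, and the carbonyl oxygen O3 stand at the two ends of the stretch C7, C8, C4, O3, and they share no bond in the reactant. In the step, C7-O3 forms as a new bond between those two ends. C7-C8 drops to a single bond, C4-O3 drops to a single bond, and C4-C8 rises to a double bond. At the saddle point the reacting atoms form a ring of four atoms. The product holds a new four-membered ring of three carbons and one oxygen. C7 now bears the amino nitrogen and O3 on the same carbon, and O3, formerly a carbonyl oxygen, is an ether oxygen in the ring. Counted from the minimum at the reactant end of the path: electronic energies, gas phase, geometries from B3LYP-D3(BJ)/def2-SVP throughout. Between B3LYP/def2-SVP and B3LYP-D3(BJ)/def2-SVP this step's barrier moves by -0.1 kcal/mol: from 39.0 kcal/mol to 38.9 kcal/mol. Over 123 steps of the class, computed alike, that change has a median of +0.3 kcal/mol; its middle eight tenths run from -0.2 kcal/mol to +0.7 kcal/mol: this step lies inside that span. A small median move, +0.3 kcal/mol: the allowance is what to mind; the barrier at B3LYP-D3(BJ)/def2-SVP of a next step computed alike is estimated by its barrier at B3LYP/def2-SVP with the class's median added, give or take 0.5 kcal/mol: of the steps counted, eight of ten or more bear that out. Taken as it is, this step's barrier at B3LYP/def2-SVP misses the one at B3LYP-D3(BJ)/def2-SVP by 0.1 kcal/mol; once the median is added the distance is 0.4 kcal/mol (the sum: 39.3 kcal/mol): within the allowance; for this one step adding the median widens the miss. The 123 steps counted include this step.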